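What could the forecaster see? It had the structures, the bonds that change, the level and the medium. It had no number of the calculation, and I will keep to that limit while I retell its reasoning. I start where it started, with the step as drawn: `COC(=O)[C:8]1=[C:7](C(F)F)[CH2:2][C:3](=O)[O:1][CH2:4]1>>COC(=O)[C:8]([C:7](C(F)F)=[CH2:2])=[CH2:4].O=[C:3]=[O:1]`.

The step drawn here, read from left to right, is a retro-hetero-Diels-Alder loss of carbon dioxide from a 3,6-dihydro-2-pyranone to a diene.

I walk round the reactant. It holds one six-membered ring. The ring runs C8, C7, C2, C3, O1, C4 and back to C8. C8 carries the ester group. C7 carries the difluoromethyl group. C3 is the carbonyl carbon of the ring. C2 and C4 are the two methylene carbons. Two bonds break: C2-C3 and C4-O1. C2-C7 rises to a double bond, and C8-C4 rises to a double bond. C7-C8 drops to a single bond. O1-C3 rises to a double bond, and that unit leaves as carbon dioxide.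

Now the forecast. The forecaster reasoned that losing carbon dioxide from such a ring would be uphill or nearly so in enthalpy. It reasoned that the barrier would reflect the thermal conditions such rings need. The ester group on C8 should lower that barrier slightly by stabilising a delocalised transition state. The difluoromethyl group on C7 should be roughly neutral.

Then the two breaking bonds. The forecaster judged C4-O1 to be the weaker of the pair. It expected the oxygen lone pairs to help that bond break. It expected C4-O1 to be more stretched than C2-C3 at the transition state, and it thought C2-C3 would gain from the forming conjugation only later.

Last, the place of the saddle point along the path. The forecaster assumed that the step would be mildly endothermic in electronic energy. The forecaster concluded that the transition state would be central.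

I turn to the calculation and commit to one item at a time. The path runs in one stage. Before any energy I need the convention: what follows is electronic energy at ωB97M-V/def2-TZVP on geometries from B3LYP-D3(BJ)/def2-SVP in the gas phase wherever nothing else is named, with each barrier counted from the minimum at the reactant end of the path. For the single climb, the calculation finds a barrier of 47.6 kcal/mol in electronic energy above the minimum at the reactant end of the path at ωB97M-V/def2-TZVP//B3LYP-D3(BJ)/def2-SVP in the gas phase. The blind forecast of 44.0 kcal/mol for the barrier in electronic energy above the minimum at the reactant end of the path at ωB97M-V/def2-TZVP//B3LYP-D3(BJ)/def2-SVP in the gas phase lies 3.6 kcal/mol under the calculated value.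

Next, geometry. I take the carbon-carbon bond of the pair, with C2-C3 measuring 1.52 Å at the reactant end of the path and then C2-C3 measuring 1.86 Å at the transition state. The forecast of 2.08 Å for C2-C3 is 0.22 Å longer than the calculated value.

Now the carbon-oxygen bond of the pair. The optimised structures have C4-O1 measuring 1.42 Å at the reactant end of the path and then C4-O1 measuring 2.08 Å at the transition state. The forecast of 2.22 Å for C4-O1 is 0.14 Å longer than the calculated value and counts as a hit.

Lengths are settled, so I need a second yardstick: the bond orders are of Wiberg's kind, in the IAO basis and the charges are IAO charges, at B3LYP-D3(BJ)/def2-SVP. I look first at the departing unit. O1 goes from a charge of -0.33 e on O1 at the reactant end of the path to a charge of -0.40 e on O1 at the transition state. Its partner goes from a charge of 0.52 e on C3 at the reactant end of the path to a charge of 0.55 e on C3 at the transition state.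

How far have the bonds come? The saddle point has a C2-C3 bond order of 0.52 and a C4-O1 bond order of 0.32. Around the ring I find a C2-C7 bond order of 1.37, a C8-C4 bond order of 1.44 and an O1-C3 bond order of 1.53. The old ring double bond shows a C7-C8 bond order of 1.31. C2-C3 stands at 46% of its change in bond order, and C4-O1 stands at 66% of its change in bond order. At the transition state, C2-C3 is less advanced than C4-O1. The two breaking bonds have made 56% of their change in bond order on average at the transition state, with a synchronicity of 0.82 at the transition state. The blind forecast that the transition state would be central holds: the saddle point is central.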